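`C[SiH:5](C)[CH2:7]/[CH:3]=[CH:1]/c1cccnc1>>C[SiH:5](C)[C@H:1](c1cccnc1)[CH:3]=[CH2:7]`

`CC(C)C/[CH:1]=[CH:3]/[CH2:7][SiH:5](C)C>>CC(C)C[C@H:1]([CH:3]=[CH2:7])[SiH:5](C)C`

The two reactions shown share their class: either one, taken from left to right as drawn, is a 1,3-silyl shift of an allylsilane.

Both reactions have the same three-carbon chain, C7, C3 and C1, and the same silicon atom, Si5, with its two methyl groups and one hydrogen. Each has one molecule on the left-hand side and one on the right-hand side, and the two are isomers. In the 3-pyridyl member and the isobutyl member alike, the left-hand molecule is an allylsilane: Si5 sits on the methylene carbon C7, and C1 is the alkene carbon at the other end of the chain. The right-hand molecule carries Si5 on C1, and its chain ends in a vinyl group. The right-hand side has one new bond, Si5-C1, and the Si5-C7 bond is lost. C7-C3 rises to a double bond, and C3-C1 drops to a single bond. On the right, C1 is a stereocentre, drawn with one configuration.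

The one group that differs sits on C1. In the 3-pyridyl member it is a pyridine ring, joined through a ring carbon with a single ring carbon between it and the nitrogen. In the isobutyl member it is an isobutyl chain, joined through its methylene carbon. On both sides of each reaction this group stands directly on C1, an atom whose bonds change: on the left an alkene carbon, on the right the carbon bearing silicon.

The same structures, those optimised in the gas phase, are used in both media; neither the kind of energy nor the level changes: each number is an electronic reaction energy at B3LYP-D3(BJ)/def2-SVP; which member has the lower, that is the more negative, reaction energy is said only for differences above 1.0 kcal/mol; a reaction energy is, for both members, the difference between the reactant and the product, each at its lowest located minimum, left-hand side subtracted from right-hand side.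

For the reaction energy in the gas phase the calculation returns 5.3 kcal/mol for the 3-pyridyl member and 3.2 kcal/mol for the isobutyl member: a difference of 2.1 kcal/mol, and the isobutyl member lies lower.

In a conductor-like polarizable continuum model of acetonitrile, 5.4 kcal/mol is computed as the reaction energy of the 3-pyridyl member, 3.2 kcal/mol as that of the isobutyl member: a difference of 2.2 kcal/mol, and the isobutyl member lies lower.

Run the isobutyl member's reaction forwards and the 3-pyridyl member's backwards, on paper: the energy of that exchange is the isobutyl member's reaction energy less the 3-pyridyl member's.

As the medium changes, the 3-pyridyl member's reaction energy shifts by +0.1 kcal/mol, the isobutyl member's by 0.0 kcal/mol: the difference goes from -2.1 kcal/mol to -2.2 kcal/mol, a change of 0.1 kcal/mol.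

Within the class (241 counted pairs from 183 reactions), by size, reaction energies shift by 0.1 kcal/mol in the median and differences change by 0.2 kcal/mol; eight in ten differences change by no more than 0.5 kcal/mol; a lower member is named in the gas phase in 133 pairs; in the conductor-like model of acetonitrile that member stays lower in 122, gives way in none, and the call is too close in 11; this pair is part of that count.

Looking ahead to the next pair of this class, no correction is applied: the difference in the gas phase is taken over in the conductor-like model of acetonitrile, and eight times out of ten that misses by 0.5 kcal/mol or less; in 122 of the 133 ranked pairs the lower member stays the same; in this class one reaction energy alone shifts no more than a difference changes: 0.1 kcal/mol against 0.2 kcal/mol in the median; agreement between the two settings is counted; the accuracy of the continuum model is a separate matter.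

This pair's own difference changes by 0.1 kcal/mol between the two settings, within the rule's 0.5 kcal/mol; the isobutyl member stays the lower member, in the gas phase and in the conductor-like model of acetonitrile.

How often such an estimate holds was counted on some computed cases of the class; for further cases it may hold less often.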